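The bonds that have to be made and broken are read from the two sides of the reaction as drawn, `CCC(=O)c1ccc([C:2]#[N+:1][S-:4])cc1.Br[C:9]#[CH:5]>>CCC(=O)c1ccc(-[c:2]2[n:1][s:4][cH:5][c:9]2Br)cc1`. As drawn, from left to right, this step is a 1,3-dipolar cycloaddition of a nitrile sulfide to an alkyne. The left side holds two molecules. One is the nitrile sulfide, a benzene ring with a propanoyl group on one carbon and, on the carbon opposite, the chain of C2, N1 and S4. In that chain C2 is joined to N1 by a triple bond, N1 carries a formal positive charge and the terminal S4 a formal negative charge. The other molecule is bromoacetylene, whose triple bond C9-C5 has bromine on C9 and hydrogen on C5. The right side holds one neutral molecule, in which a benzene ring is attached to a new five-membered ring of one nitrogen, one sulfur and three carbons. Two bonds form. C2-C9 is a new bond from the carbon end of the nitrile sulfide to the bromine-bearing carbon of the alkyne. S4-C5 is a new bond from the sulfur end to the hydrogen-bearing carbon. The drawing shows no pair of atoms parted: C2-N1 and C9-C5 are each drawn triple on the left and as ring bonds on the right. The formal charges on N1 and S4 are absent from the right side. A reaction energy here is the product side's energy less the reactant side's, taken between the separate, relaxed molecules of the two sides; a single level serves throughout, B3LYP-D3(BJ)/def2-SVP in the gas phase, for geometries and harmonic frequencies too; the class is one in which two molecules become one; 298.15 K, every species an ideal gas at 1 atm. For this step the calculation gives a reaction energy of -83.3 kcal/mol in electronic energy and of -66.9 kcal/mol in free energy: its correction is +16.4 kcal/mol. The entropy term alone comes to +13.9 kcal/mol: the product is one molecule where two moved and turned freely, and that motion is now vibration; zero-point energy and thermal enthalpy make up the other +2.5 kcal/mol of the correction. Over all 22,021 computed steps in which two molecules become one, whatever their class, none larger than 28 non-hydrogen atoms, the middle one of the corrections is +18.1 kcal/mol; four in five stay between +16.1 kcal/mol and +19.7 kcal/mol; a step of an unknown class can go by this: add 18.1 kcal/mol to its electronic reaction energy, give or take 2.0 kcal/mol. That count is mostly of cycloadditions, though, and a whole class of any kind can lie outside its margin, often at about 15 kcal/mol. The 396 steps counted for this class have their median correction at +17.4 kcal/mol, and four in five of the corrections lie between +15.9 kcal/mol and +19.4 kcal/mol; this step's own correction lies inside that range. On a further step of the class the estimate of the reaction energy in free energy is its electronic reaction energy plus 17.4 kcal/mol, give or take 2.0 kcal/mol, that range's farthest reach from its median; what the margin covers is the correction's spread, not the error of a reaction energy. Here the rule by the count of molecules yields -65.2 kcal/mol and the calculation -66.9 kcal/mol: a gap of 1.7 kcal/mol, inside that rule's margin of 2.0 kcal/mol. The class's rule on this step: -83.3 kcal/mol plus 17.4 kcal/mol gives -65.9 kcal/mol, 1.0 kcal/mol from the computed -66.9 kcal/mol, inside the class's margin of 2.0 kcal/mol; the nearer estimate is the class's.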